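The bonds to be made and broken can be read from the labels of `C[c:9]1nc[cH:5][n:8][n:4]1.COC(C)(C)[C:1]#[CH:6]>>COC(C)(C)[c:1]1[c:9](C)nc[cH:5][cH:6]1.[N:8]#[N:4]`: C9-C1 and C5-C6 form, while C9-N4 and N8-C5 break. As drawn, from left to right, this step is a Diels-Alder reaction of a triazine or pyridazine with an alkyne in which dinitrogen leaves in the same kinetic step. From the saddle point the path followed at this level leads down to the aromatic ring and dinitrogen and passes the bicyclic adduct's geometry without stopping at a minimum. The triazine `C[c:9]1nc[cH:5][n:8][n:4]1` is a six-membered aromatic ring of three nitrogen and three carbon atoms, with N4 and N8 as neighbours. N4 stands between C9 and N8, and N8 stands between N4 and C5, which places C9 and C5 opposite each other in the ring. C9 bears a methyl group and is bonded to the unlabelled ring nitrogen. C5 bears a hydrogen and is bonded to the unlabelled ring carbon. The alkyne `[CH:6]#[C:1]C(C)(C)OC` has a terminal triple bond: C6 bears a hydrogen, and C1 bears a quaternary carbon that carries two methyl groups and a methoxy group. New in `COC(C)(C)[c:1]1[cH:6][cH:5]cn[c:9]1C` is a pyridine ring in which C1 and C6 stand where N4 and N8 stood, with C1 bonded to the methyl-bearing C9 and C6 bonded to C5. C1-C6, a triple bond in the alkyne, is an aromatic ring bond in this pyridine. N4-N8, a ring bond in the triazine, is the triple bond of `N#N`. One level throughout, B3LYP-D3(BJ)/def2-SVP, geometries and harmonic frequencies included; 298.15 K, ideal gases at 1 atm each; in this class two molecules meet at the saddle point; each barrier is taken from the separated molecules. The Gibbs free energy of activation is the electronic barrier plus the changes in zero-point energy and thermal enthalpy, plus the entropy term, which is minus the temperature times the change in entropy. For this step the calculation gives 20.4 kcal/mol in electronic energy and 35.4 kcal/mol in free energy: its correction is +15.0 kcal/mol. Two molecules become one unit at the saddle point, so free motion turns into vibration: the entropy term alone comes to +14.6 kcal/mol. Among 296 steps of this class the correction runs from +12.9 kcal/mol to +15.4 kcal/mol in four cases of five, with +14.1 kcal/mol as its median; the step told here lies inside that range. Once 14.1 kcal/mol was added, the electronic barrier came within the margin, 1.3 kcal/mol, of the barrier in free energy in at least four of five counted steps; estimate a further step likewise. Checked on this step itself: 34.5 kcal/mol from the rule, 35.4 kcal/mol from the calculation, a distance of 0.9 kcal/mol, inside the margin.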